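`C[N:7]([O:8][CH:1](C)C)[C:6](=O)O`

C1-N7 forms and C1-O8 breaks. Those are the two changes I have to keep in my head. I write the step out: `C[N:7]([O:8][CH:1](C)C)[C:6](=O)O>>C[N+:7]([O-:8])([C:6](=O)O)[CH:1](C)C`.

I read the reactant, `C[N:7]([O:8][CH:1](C)C)[C:6](=O)O`. N7 carries a methyl group, the carboxyl carbon C6 and O8. O8 carries the isopropyl carbon C1. N7 and O8 are neighbours, and C1 hangs on the oxygen.

Now the product, `C[N+:7]([O-:8])([C:6](=O)O)[CH:1](C)C`. C1 is bonded to N7. N7 has four substituents and a formal positive charge. O8 keeps only its link to N7 and has a formal negative charge. The isopropyl group has moved from one atom to the atom next door. Neutral molecule in, charge-separated molecule out. Nothing else in the skeleton is redrawn.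

I commit to that reading and turn to energies. One convention has to stand in front of them: unless something else is named, an energy here is an electronic energy at B3LYP-D3(BJ)/def2-SVP in the gas phase, and a barrier is counted from the minimum at the reactant end of the path. The saddle point and the minima on both sides of it were optimised there; every other level is a single point on those structures.

How high is the barrier for this shift at the geometry's own level? I get a barrier in electronic energy above the minimum at the reactant end of the path at B3LYP-D3(BJ)/def2-SVP in the gas phase that comes to 78.3 kcal/mol. What does the product cost? The answer is a reaction energy of 33.8 kcal/mol in electronic energy between the minima at the two ends of the path at B3LYP-D3(BJ)/def2-SVP in the gas phase.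

What do the other levels make of this saddle point? I take them one by one.

I begin with the level whose name is closest. It yields a barrier in electronic energy above the minimum at the reactant end of the path at B3LYP/def2-SVP//B3LYP-D3(BJ)/def2-SVP in the gas phase that comes to 80.1 kcal/mol. As a shift, set against B3LYP-D3(BJ)/def2-SVP, B3LYP/def2-SVP//B3LYP-D3(BJ)/def2-SVP raises the barrier, counted from the minimum at the reactant end of the path, by 1.8 kcal/mol, both in electronic energy in the gas phase. The product comes with a reaction energy of 36.9 kcal/mol in electronic energy between the minima at the two ends of the path at B3LYP/def2-SVP//B3LYP-D3(BJ)/def2-SVP in the gas phase.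

Next name on my list. Here the calculation finds a barrier in electronic energy above the minimum at the reactant end of the path at M06-2X/def2-TZVP//B3LYP-D3(BJ)/def2-SVP in the gas phase that comes to 80.6 kcal/mol. As a shift, set against B3LYP-D3(BJ)/def2-SVP, M06-2X/def2-TZVP//B3LYP-D3(BJ)/def2-SVP raises the barrier, counted from the minimum at the reactant end of the path, by 2.3 kcal/mol, both in electronic energy in the gas phase. The product end has a reaction energy of 30.1 kcal/mol in electronic energy between the minima at the two ends of the path at M06-2X/def2-TZVP//B3LYP-D3(BJ)/def2-SVP in the gas phase.

One name is left. For the product end I note a reaction energy of 30.1 kcal/mol in electronic energy between the minima at the two ends of the path at ωB97M-V/def2-TZVP//B3LYP-D3(BJ)/def2-SVP in the gas phase. For the saddle point I note a barrier in electronic energy above the minimum at the reactant end of the path at ωB97M-V/def2-TZVP//B3LYP-D3(BJ)/def2-SVP in the gas phase that comes to 77.7 kcal/mol. As a shift, set against B3LYP-D3(BJ)/def2-SVP, ωB97M-V/def2-TZVP//B3LYP-D3(BJ)/def2-SVP moves the barrier, counted from the minimum at the reactant end of the path, by 0.6 kcal/mol, which counts as about the same, both in electronic energy in the gas phase.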